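`[O:2]=[CH2:4].C=C(C)[CH:6]([NH2:8])[CH2:5]C`

The opening thought on seeing the structures is of a ring through O2, C4, C5, C6, N8 and H8: `[O:2]=[CH2:4].C=C(C)[CH:6]([NH2:8])[CH2:5]C>>[H]/[N:8]=[CH:6]/C(=C)C.C[CH2:5][CH2:4][OH:2]`. The forecaster thought of a group transfer, the sigma-bond counterpart of an ene reaction. Partner A is `C=C(C)[CH:6]([NH2:8])[CH2:5]C`, which bears C5, C6, N8 and H8, and partner B is `[CH2:4]=[O:2]`, which bears O2 and C4. As drawn, two bonds form, C4-C5 and O2-H8, and two break, C5-C6 and H8-N8. C6-N8 rises to a double bond and C4-O2 drops to a single bond.

How high should the barrier be? The forecaster reasoned that the isopropenyl group on C6 would conjugate with the growing carbon-nitrogen double bond and ease the step. It argued that breaking a carbon-carbon sigma bond should still be costly. It expected an alkyl group carried through a cyclic array to need much more than a hydrogen would. It concluded that this cost would decide the height of the barrier.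

How long should the changing bonds be at the saddle point? The forecaster pictured C4-C5 as still long, because alkyl transfers were thought to pass through elongated arrangements. It expected the hydrogen shift to stand in mid-course, with H8-N8 clearly stretched.

What should the transition state look like as a whole? The forecaster judged that C5-C6 would be stretched to a comparable degree. It concluded that the transition state would be central.

Now the calculation, and the energies. The level is M06-2X/def2-TZVP//B3LYP-D3(BJ)/def2-SVP in the gas phase and the energies are given in electronic energy, unless something else is named; a barrier is counted from the complex of the two partners. The path has a single stage, and the saddle point on it has a single imaginary frequency of 452i cm-1. Over the whole step the path comes with a reaction energy in electronic energy between the minima at the two ends of the path at M06-2X/def2-TZVP//B3LYP-D3(BJ)/def2-SVP in the gas phase that comes to -9.4 kcal/mol. The climb itself is a 64.9 kcal/mol barrier in electronic energy above the complex of the two partners at M06-2X/def2-TZVP//B3LYP-D3(BJ)/def2-SVP in the gas phase. The blind forecast of 48.0 kcal/mol for the barrier in electronic energy above the complex of the two partners at M06-2X/def2-TZVP//B3LYP-D3(BJ)/def2-SVP in the gas phase lies 16.9 kcal/mol under the calculated value.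

How long are the bonds in the optimised structure? Toward the product the path reaches a C4-C5 distance of 1.53 Å at the product end of the path, and the optimised structure has a C4-C5 distance of 2.22 Å at the transition state. The forecast of 2.20 Å for C4-C5 is 0.02 Å shorter than the calculated value and counts as a hit. The nitrogen-hydrogen bond starts with an H8-N8 distance of 1.02 Å at the reactant end of the path and comes to an H8-N8 distance of 1.06 Å at the transition state. The forecast of 1.25 Å for H8-N8 is 0.19 Å longer than the calculated value.

And the other two bonds of the ring? The link between the ethyl carbon and C6 starts with a C5-C6 distance of 1.55 Å at the reactant end of the path and comes to a C5-C6 distance of 2.52 Å at the transition state. On its way to oxygen, the hydrogen shows an O2-H8 distance of 1.57 Å and settles at an O2-H8 distance of 0.98 Å at the product end of the path.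

What has happened to the electrons? Charges are IAO charges and bond orders are Wiberg bond orders in the IAO basis, at B3LYP-D3(BJ)/def2-SVP. Between the two molecules, partner A has given up 0.26 e of charge at the transition state, and partner B has taken up 0.26 e of charge at the transition state. On the carbon that moves, a charge of -0.24 e on C5 at the reactant end of the path stands beside a charge of -0.38 e on C5 at the transition state. At the oxygen, a charge of -0.35 e on O2 at the reactant end of the path stands beside a charge of -0.51 e on O2 at the transition state.

How far has each bond come? For the two bonds on their way out, the bond order of H8-N8 at the transition state, 0.74, is larger than that of C5-C6, 0.29. For the two on their way in, the bond order of O2-H8 at the transition state, 0.15, is smaller than that of C4-C5, 0.41. In the pair of carbon-carbon bonds, C5-C6 has made 70% of its change in bond order at the transition state, and C4-C5 has made 41% of its change in bond order. In the pair that moves the hydrogen, H8-N8 has made 23% of its change in bond order, and O2-H8 has made 20% of its change in bond order. C5-C6 is thus stretched further than either C4-C5 or H8-N8, whereas the forecaster had expected a comparable stretch. On average the four forming and breaking bonds stand at 38% of their change in bond order. The blind forecast that the transition state would be central does not hold: the saddle point is early.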